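`o1[n:8][c:2]([c:10](-[c:6]2[cH:7]ccc[c:1]2[Cl:12])[n+:5]1[O-:4])-[c:3]1c(Cl)ccc[cH:9]1`

How high is the barrier for the aryl ring on C10 to pass from one side of the furoxan ring to the other? The molecule is the bis(chlorophenyl)furoxan `o1[n:8][c:2]([c:10](-[c:6]2[cH:7]ccc[c:1]2[Cl:12])[n+:5]1[O-:4])-[c:3]1c(Cl)ccc[cH:9]1`. Start and end share this drawing, and no bond forms or breaks along the way. A five-membered ring of C2, N8, a ring oxygen, N5 and C10 sits at the centre, and a six-membered chlorinated ring hangs from each of its two carbons. OrbMol v2 (a neural network potential) gave both energies and geometries. The moving part is C10-C6, the single bond from the central ring to the ring of C6, C1 and C7. The step is a rotation around the bond linking two aromatic rings, by way of the flat form. Next to the axis, C1 bears a chlorine, C7 bears a hydrogen, N5 bears an N-oxide oxygen and C2 bears an aryl ring. The partner ring on C2 carries its own chlorine on the carbon beside C3, with C9 on its opposite flank. Going through the plane brings N5 past C7 and C2 past C1. A second flat form, N5 beside C1, was left out. The drawing leaves several questions open. How far does the turning ring come into line with the central ring? Which contact tightens on each flank? Does C10-C6 stretch, and does the angle at C10 open? Does the neighbouring ring on C2 stay still? At the top of the barrier the twist of one ring against the other comes to 4°; it is about 55° in the starting form and about 55° in the final form. At the top of the barrier the dihedral angle N5-C10-C6-C1 comes to 178°. Where N5 passes C7, the nearest approach is O4···H7 at 1.96 Å. Where C2 passes C1, C3···Cl12 closes to 2.92 Å at the top of the barrier. C10-C6 runs from 1.47 Å in the starting form to 1.49 Å at the top of the barrier and to 1.47 Å in the final form. At the top of the barrier the angle N5-C10-C6 comes to 120°; it is 121° in the starting form and 122° in the final form. A turn about C2-C3 comes with the motion. The potential imitates ωB97M-V with def2-TZVPD. The energies of the three points complete the account. Energies are gas-phase electronic energy, counted from the first minimum, save where noted. The passage costs a barrier of 11.6 kcal/mol in electronic energy. The barrier belongs to a single starting conformer. The final form faces a barrier of 10.4 kcal/mol in electronic energy for the way back. The end lies 1.2 kcal/mol above the start in electronic energy. In free energy at 298 K, end minus start is 1.0 kcal/mol. Thermal corrections give 12.4 kcal/mol as the free energy of activation at 298 K (low modes treated after Grimme).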